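The reactant `CC(=O)N(C)C1=C(C(F)(F)F)OC(=O)C1=O` has a five-membered ring. In the labelled drawing `CC(=O)N(C)[C:7]1=[C:3](C(F)(F)F)[O:5][C:10](=[O:2])[C:4]1=[O:1]`, C10 carries O2 and is bonded to the ring oxygen O5 and to C4, which carries O1. Next to O5 stands C3 with the trifluoromethyl group. Next to C4 stands C7, which bears an amide nitrogen with a methyl and an acetyl group, and C7 and C3 share the ring double bond. The step as drawn is `CC(=O)N(C)[C:7]1=[C:3](C(F)(F)F)[O:5][C:10](=[O:2])[C:4]1=[O:1]>>CC(=O)N(C)[C:7]([C:3](C(F)(F)F)=[O:5])=[C:4]=[O:1].[C-:10]#[O+:2]`. The step drawn here, read from left to right, is a loss of carbon monoxide from a furan-2,3-dione to an alpha-oxoketene. O5-C10 and C10-C4 break, so C10 leaves with O2 as carbon monoxide. O5-C3 rises to a double bond, C4-C7 rises to a double bond, C10-O2 rises to a triple bond, and C7-C3 drops to a single bond.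

The forecaster expected both cleavages to belong to one continuous stage. The forecaster reasoned that O5-C10 should lengthen first because this polarised lactone bond should be weaker than C10-C4. C10-C4 would then follow. The amide nitrogen on C7 was thought, probably mistakenly, to assist that stretch by pushing electron density toward O5; such donation goes to C3 and would, if anything, hinder the stretch. The trifluoromethyl group on C3 should lower its cost. The forecaster reasoned that the stability of the ketene and of carbon monoxide should place the transition state around the middle of the path. The forecaster judged the barrier height from the type of step.

Barriers are counted from the minimum at the reactant end of the path; unless something else is named they are given in electronic energy, in the gas phase, at B3LYP-D3(BJ)/def2-SVP. By bond order is meant the Wiberg bond order in the IAO basis, by charge the IAO charge. The bonds to watch are O5-C10 and C10-C4, and at 25% of the stretch of the path in which the bonds change the electronic energy at B3LYP-D3(BJ)/def2-SVP in the gas phase is 18.9 kcal/mol above the minimum at the reactant end of the path, with O5-C10 at 1.88 Å (bond order 0.44), C10-C4 at 1.70 Å (0.74).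

In what sequence do these two bonds change? The blind forecast that O5-C10 would change before C10-C4 along the path holds: along the path O5-C10 changes before C10-C4. How many stages does the path have? The forecast that the path would run in one stage holds: along the path the bonds change in one stage. Where does the transition state lie? The transition state comes at 49% of the stretch of the path in which the bonds change. The blind forecast that the transition state would be central does not hold: judged by how far the bond changes have come, the transition state is late.

For the climb to the transition state the calculation finds a barrier in electronic energy above the minimum at the reactant end of the path at B3LYP-D3(BJ)/def2-SVP in the gas phase that comes to 25.1 kcal/mol, beside a barrier in electronic energy above the minimum at the reactant end of the path at ωB97M-V/def2-TZVP//B3LYP-D3(BJ)/def2-SVP in the gas phase that comes to 25.0 kcal/mol. On the height of the climb, the blind forecast of 30.0 kcal/mol for the barrier in electronic energy above the minimum at the reactant end of the path at B3LYP-D3(BJ)/def2-SVP in the gas phase came out 4.9 kcal/mol too high.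

Past the saddle point the atom to follow is C10, and at 76% of the stretch of the path in which the bonds change the electronic energy at B3LYP-D3(BJ)/def2-SVP in the gas phase is 22.8 kcal/mol above the minimum at the reactant end of the path, with O5-C10 at 2.39 Å (bond order 0.09), C10-C4 at 2.39 Å (0.14). The point at 76% of that stretch is not the path's end: its energy stands 6.9 kcal/mol above the minimum at the product end of the path. The calculation gives a reaction energy of 15.9 kcal/mol in electronic energy between the minima at the two ends of the path at B3LYP-D3(BJ)/def2-SVP in the gas phase.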